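`CC(=O)[C:4]#[N+:5][O-:3].C[C:8]#[C:2]c1ccccn1`

The ring of atoms in which the bonds change holds C4, N5, O3, C8 and C2, and the reaction as drawn is `CC(=O)[C:4]#[N+:5][O-:3].C[C:8]#[C:2]c1ccccn1>>CC(=O)[c:4]1[n:5][o:3][c:8](C)[c:2]1-c1ccccn1`.

As drawn, from left to right, this step is a 1,3-dipolar cycloaddition of a nitrile oxide to an alkyne.

What stands on the left side? The nitrile oxide `CC(=O)[C:4]#[N+:5][O-:3]` has a chain of three reacting atoms: C4 is joined to N5 by a triple bond, and N5 is joined to O3. N5 carries a formal positive charge and O3 a formal negative charge. The alkyne `C[C:8]#[C:2]c1ccccn1` has its triple bond between C8 and C2.

What sits on these reacting atoms? An acetyl group stands on C4. A methyl group stands on C8. A pyridine ring stands on C2, attached through the ring carbon next to the ring nitrogen.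

What stands on the right side? One molecule, the isoxazole `CC(=O)[c:4]1[n:5][o:3][c:8](C)[c:2]1-c1ccccn1`, holds every atom of the two molecules on the left. It carries no formal charge, and its ring has five members, with O3 and N5 as neighbours.

Which bonds are new? C4-C2 forms, and it joins the carbon of the nitrile oxide to the alkyne carbon that bears the pyridine ring. O3-C8 forms, and it joins the oxygen to the alkyne carbon that bears the methyl group.

Which bonds are gone? No link between two atoms is lost as drawn. C4-N5, triple on the left, is drawn double on the right, and C2-C8 is likewise triple on the left and drawn double on the right.

A reaction energy here is the product side's energy less the reactant side's, taken between the separate, relaxed molecules of the two sides; throughout this class two molecules become one; a single level serves throughout, B3LYP-D3(BJ)/def2-SVP in the gas phase, for geometries and harmonic frequencies too. In electronic energy the reaction energy is -85.5 kcal/mol, with zero-point energy -80.7 kcal/mol: this step's correction comes to +4.8 kcal/mol. Every vibration keeps some energy even at absolute zero, its zero-point energy; where two molecules join, part of their translation and rotation turns into new vibrations, which add to the product side's zero-point energy. Over all 22,029 computed steps in which two molecules become one, whatever their class, none larger than 28 non-hydrogen atoms, the corrections have their median at +4.5 kcal/mol; +3.4 kcal/mol to +5.6 kcal/mol holds four in five; where no class is known, add 4.5 kcal/mol to the electronic reaction energy and keep a margin of 1.1 kcal/mol. That count is mostly of cycloadditions, though, and a whole class of any kind can lie outside its margin. +4.7 kcal/mol is the median correction of 231 counted steps of this one class; four in five of them lie from +3.9 kcal/mol to +5.1 kcal/mol; this step lies inside that range. The finer rule puts the reaction energy with zero-point energy of a further step of the class at its electronic reaction energy plus 4.7 kcal/mol, margin 0.8 kcal/mol, as far as that range reaches from the median; a margin here is on the correction alone, not on the reaction energy's own accuracy. On this step, by the count of molecules alone, -85.5 kcal/mol plus 4.5 kcal/mol gives -81.0 kcal/mol, 0.3 kcal/mol from the computed -80.7 kcal/mol: inside the count's margin of 1.1 kcal/mol. With the class known, -85.5 kcal/mol plus 4.7 kcal/mol comes to -80.8 kcal/mol, which leaves 0.1 kcal/mol to the computed -80.7 kcal/mol, inside the class's margin of 0.8 kcal/mol; on this step the class's rule is the closer of the two.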